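`[CH2:8]=[N+:3]=[N-:2].Fc1cc(F)cc(C[C:9]#[CH:5])c1`

In the diazo partner, C8 carries two hydrogens and is bonded to N3, which bears the formal positive charge, while the terminal N2 bears the formal negative charge. In the alkyne, C5 carries one hydrogen, and C9 carries a methylene group that links the triple bond to a phenyl ring with two fluorine substituents. The step as drawn is `[CH2:8]=[N+:3]=[N-:2].Fc1cc(F)cc(C[C:9]#[CH:5])c1>>Fc1cc(F)cc(C[C:9]2=[CH:5][CH2:8][N:3]=[N:2]2)c1`. The step drawn here, read from left to right, is a 1,3-dipolar cycloaddition of a diazo compound to an alkyne. Two bonds form, C8-C5 and N2-C9, and the product holds a ring of five atoms: C9, C5, C8, N3 and N2. C8-N3 drops to a single bond, and C5-C9 is drawn as a double bond in the product. The saddle point and the minima on both sides were optimised at B3LYP-D3(BJ)/def2-SVP, and every other level here is a single point on those geometries. At the saddle point the reacting atoms form a ring of five atoms. How high is the barrier to this saddle point? What number does each other level give for it, and what reaction energy goes with each?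

Here the level is B3LYP-D3(BJ)/def2-SVP in the gas phase, energies are told in electronic energy and a barrier is measured from the separated molecules, save where something else is named. The calculation gives a barrier that comes to 13.3 kcal/mol in electronic energy above the separated molecules at B3LYP-D3(BJ)/def2-SVP in the gas phase. Three single points change the functional and keep the basis set. The first of them yields a barrier that comes to 17.9 kcal/mol in electronic energy above the separated molecules at B3LYP/def2-SVP//B3LYP-D3(BJ)/def2-SVP in the gas phase. The second yields a barrier that comes to 12.7 kcal/mol in electronic energy above the separated molecules at PBE0-D3(BJ)/def2-SVP//B3LYP-D3(BJ)/def2-SVP in the gas phase. The third yields a barrier that comes to 16.3 kcal/mol in electronic energy above the separated molecules at ωB97X-D/def2-SVP//B3LYP-D3(BJ)/def2-SVP in the gas phase. Two further single points keep the functional of the geometry and change the basis set. One of them gives a barrier that comes to 11.6 kcal/mol in electronic energy above the separated molecules at B3LYP-D3(BJ)/6-31G(d)//B3LYP-D3(BJ)/def2-SVP in the gas phase. The other gives a barrier that comes to 15.1 kcal/mol in electronic energy above the separated molecules at B3LYP-D3(BJ)/def2-TZVP//B3LYP-D3(BJ)/def2-SVP in the gas phase.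

Now the reaction energies, in the same sequence of levels. The step comes with a reaction energy that comes to -56.2 kcal/mol in electronic energy between the separate, relaxed molecules of the two sides at B3LYP-D3(BJ)/def2-SVP in the gas phase. Across the functionals the calculation has a reaction energy that comes to -51.0 kcal/mol in electronic energy between the separate, relaxed molecules of the two sides at B3LYP/def2-SVP//B3LYP-D3(BJ)/def2-SVP in the gas phase. Next stands a reaction energy that comes to -65.2 kcal/mol in electronic energy between the separate, relaxed molecules of the two sides at PBE0-D3(BJ)/def2-SVP//B3LYP-D3(BJ)/def2-SVP in the gas phase. The third functional brings a reaction energy that comes to -62.1 kcal/mol in electronic energy between the separate, relaxed molecules of the two sides at ωB97X-D/def2-SVP//B3LYP-D3(BJ)/def2-SVP in the gas phase. Across the basis sets there is a reaction energy that comes to -60.9 kcal/mol in electronic energy between the separate, relaxed molecules of the two sides at B3LYP-D3(BJ)/6-31G(d)//B3LYP-D3(BJ)/def2-SVP in the gas phase. The last single point gives a reaction energy that comes to -51.8 kcal/mol in electronic energy between the separate, relaxed molecules of the two sides at B3LYP-D3(BJ)/def2-TZVP//B3LYP-D3(BJ)/def2-SVP in the gas phase.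

How far does each barrier lie from that of the geometry's own level? Going from B3LYP-D3(BJ)/def2-SVP to B3LYP/def2-SVP//B3LYP-D3(BJ)/def2-SVP, in electronic energy in the gas phase, raises the barrier, counted from the separated molecules, by 4.6 kcal/mol. For the next functional, going from B3LYP-D3(BJ)/def2-SVP to PBE0-D3(BJ)/def2-SVP//B3LYP-D3(BJ)/def2-SVP, in electronic energy in the gas phase, moves the barrier, counted from the separated molecules, by 0.6 kcal/mol: the two values count as about the same. For the third, going from B3LYP-D3(BJ)/def2-SVP to ωB97X-D/def2-SVP//B3LYP-D3(BJ)/def2-SVP, in electronic energy in the gas phase, raises the barrier, counted from the separated molecules, by 3.0 kcal/mol. With the basis set changed, going from B3LYP-D3(BJ)/def2-SVP to B3LYP-D3(BJ)/6-31G(d)//B3LYP-D3(BJ)/def2-SVP, in electronic energy in the gas phase, lowers the barrier, counted from the separated molecules, by 1.7 kcal/mol. For the remaining basis set, going from B3LYP-D3(BJ)/def2-SVP to B3LYP-D3(BJ)/def2-TZVP//B3LYP-D3(BJ)/def2-SVP, in electronic energy in the gas phase, raises the barrier, counted from the separated molecules, by 1.8 kcal/mol.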